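`[CH2:5]1[CH2:6][C@@H:1]([CH2:2][N:8]([CH2:7]1)[CH:3](C)C)[NH:4]C(c1c(cccc1Cl)Cl)=O`

Take the path C7-C5-C6-C1-C2-N8, the part that moves, and find it in the drawing: `[CH2:5]1[CH2:6][C@@H:1]([CH2:2][N:8]([CH2:7]1)[CH:3](C)C)[NH:4]C(c1c(cccc1Cl)Cl)=O`. The source of energies and geometries is a neural network potential, OrbMol v2. Walk that path and you go round the whole ring, for N8 is bonded back to C7. Two groups sit on it. At N8 you find an isopropyl group, attached through C3. At C1 you find an amide, attached through N4, and its carbonyl carbon carries a benzene ring with a chlorine atom on each flank of the attachment point. C2 lies between the two carrying atoms, and C5, C6 and C7 bear hydrogen alone. What happens here is a piperidine ring passing out of its chair. The drawing leaves you three questions: where do the groups point, what shape does the ring reach, and what does the trip cost? Take them in turn. In the chair, N4 on C1 is axial and C3 on N8 is equatorial. Does that tell you which chair lies lowest? A chair with an axial group need not be the lower of the ring's two chairs. What shape does the ring reach? From the chair the ring passes to a twist-boat. Does the amide simply ride along? The group joined through C1-N4 turns as well. What does N8 do on the way up? At the top of the barrier the angle sum at N8 comes to 337°; it is about 340° in the chair and about 340° in the twist-boat. And the ring as a whole? The total pucker of the ring reads 0.62 Å at the top of the barrier, against 0.59 Å in the chair and 0.80 Å in the twist-boat. The potential mimics ωB97M-V in def2-TZVPD. Now, what does the trip cost? Gas-phase electronic energy is meant, counted from the starting minimum, save where noted. The climb takes a barrier of 11.5 kcal/mol in electronic energy, and you can also write it as a barrier of 11.4 kcal/mol in free energy at 298 K, Grimme's treatment of low modes. The path began from one initial conformer. Where does the ring end up? The second minimum sits 6.4 kcal/mol above the first in electronic energy. The free energy of the step at 298 K comes to 6.2 kcal/mol. You then meet a return barrier of 5.1 kcal/mol in electronic energy. The other chair lies beyond this step and was left out.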